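Note to self on this one. Bonds to track in `COC(=O)CC[S:3]C.C[CH2:6][Br:9]>>COC(=O)CC[S@+:3](C)[CH2:6]C.[Br-:9]`: S3-C6 forms and C6-Br9 breaks. As drawn, from left to right, this step is a bimolecular alkylation of a sulfide by an alkyl halide to a sulfonium salt. S3 is the sulfur of `COC(=O)CC[S:3]C`, bonded to a methyl group and to a two-carbon chain that ends in the methyl ester. C6 is the methylene carbon of `C[CH2:6][Br:9]`, bonded to a methyl group and to Br9. On the product side S3 carries three carbon groups and a positive formal charge, and Br9 stands alone as bromide with a negative one. Two neutral molecules go in, two ions come out.

What I want from this step is its barrier, and that is the trouble: one saddle point, several numbers, each correct. How high is it? Counted from where? How far does it move when the level of theory changes on the same geometries? And how far with the medium?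

Convention for later me: unless something else is named, an energy here is an electronic energy at ωB97M-V/def2-TZVP on geometries from B3LYP-D3(BJ)/ma-def2-SVP (with p functions on hydrogen) in a conductor-like polarizable continuum model of acetonitrile, and a barrier is counted from the separated molecules; the geometries were optimised in that medium too. The calculation gives a barrier of 19.1 kcal/mol in electronic energy above the separated molecules at ωB97M-V/def2-TZVP//B3LYP-D3(BJ)/ma-def2-SVP (with p functions on hydrogen) in a conductor-like polarizable continuum model of acetonitrile.

Now the starting point. Two partners can sit as separated molecules or in the complex they form, and that complex is the minimum at the reactant end of the path. Seen from there, the same saddle point has a barrier of 22.1 kcal/mol in electronic energy above the complex of the two partners at ωB97M-V/def2-TZVP//B3LYP-D3(BJ)/ma-def2-SVP (with p functions on hydrogen) in a conductor-like polarizable continuum model of acetonitrile. How far apart do the two zeros lie at the level of the geometries? Counted from the complex of the two partners the barrier in electronic energy at B3LYP-D3(BJ)/ma-def2-SVP (with p functions on hydrogen) in a conductor-like polarizable continuum model of acetonitrile is 4.3 kcal/mol higher than counted from the separated molecules. The depth of the complex is no sharp number here: in a double-zeta basis close partners borrow each other's basis functions, and that lowers both the complex and the transition state by a few kcal/mol against the separated molecules.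

Next, the level of theory. Five of them go side by side. With the saddle point and the minima on both sides kept as optimised at B3LYP-D3(BJ)/ma-def2-SVP (with p functions on hydrogen), the barrier in electronic energy above the separated molecules in a conductor-like polarizable continuum model of acetonitrile comes to 12.6 kcal/mol at B3LYP-D3(BJ)/ma-def2-SVP (with p functions on hydrogen), 19.4 kcal/mol at M06-2X/def2-TZVP, 16.6 kcal/mol at PBE0-D3(BJ)/def2-TZVP, 20.1 kcal/mol at ωB97X-D/def2-TZVP and 19.1 kcal/mol at ωB97M-V/def2-TZVP.

Last, the medium, three continua one after another. The calculation has it that going from the gas phase to a conductor-like polarizable continuum model of dichloromethane at B3LYP-D3(BJ)/ma-def2-SVP (with p functions on hydrogen), both on the geometries optimised in a conductor-like polarizable continuum model of acetonitrile, in electronic energy, lowers the barrier, counted from the separated molecules, by 5.8 kcal/mol. Then, going from the gas phase to a conductor-like polarizable continuum model of acetonitrile at B3LYP-D3(BJ)/ma-def2-SVP (with p functions on hydrogen), both on the geometries optimised in a conductor-like polarizable continuum model of acetonitrile, in electronic energy, lowers the barrier, counted from the separated molecules, by 6.6 kcal/mol. Also, going from the gas phase to a conductor-like polarizable continuum model of water at B3LYP-D3(BJ)/ma-def2-SVP (with p functions on hydrogen), both on the geometries optimised in a conductor-like polarizable continuum model of acetonitrile, in electronic energy, lowers the barrier, counted from the separated molecules, by 6.8 kcal/mol.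

Where does the step lead? The step has a reaction energy of -8.9 kcal/mol in electronic energy between the minima at the two ends of the path at B3LYP-D3(BJ)/ma-def2-SVP (with p functions on hydrogen) in a conductor-like polarizable continuum model of acetonitrile. The path has a reaction energy of -9.5 kcal/mol in electronic energy between the minima at the two ends of the path at ωB97M-V/def2-TZVP//B3LYP-D3(BJ)/ma-def2-SVP (with p functions on hydrogen) in a conductor-like polarizable continuum model of acetonitrile.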